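`C[BH-:6](C)[N+:8](c1ccoc1)=[CH2:7]>>C[B:6](C)[N:8](c1ccoc1)[CH3:7]`

`CC(=O)OC[N+:8]([BH-:6](C)C)=[CH2:7]>>CC(=O)OC[N:8]([B:6](C)C)[CH3:7]`

One class holds both reactions shown: taken from left to right as drawn, either one is a hydride shift from boron to carbon in the Lewis adduct of a borane and an imine.

The 3-furyl member and the acetoxymethyl member have the same four reacting atoms, B6, H6, C7 and N8, and in both the boron atom B6 carries two methyl groups. On the left-hand side of each member stands one neutral molecule with two formal charges: B6 is negative and bonded to H6 and N8, and N8 is positive and doubly bonded to the methylene carbon C7. On the right-hand side stands one molecule with no formal charges, in which B6 has three bonds, to N8 and the two methyl carbons, and C7 is the carbon of a methyl group on N8. The right-hand side has a new bond, H6-C7, and B6-H6 is lost. C7-N8 drops to a single bond. The two members differ in the remaining group on N8. In the 3-furyl member it is a five-membered ring of four carbons and one oxygen, bonded to N8 through a ring carbon that is not adjacent to the oxygen. In the acetoxymethyl member it is a methylene carbon bonded to N8 and to the oxygen of an acetate ester. On both sides of each member the group stands directly on N8, an atom whose bonds change.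

The same structures, those optimised in the gas phase, are used in both media; a difference of 1.0 kcal/mol or less is too close to call; above that, the lower reaction energy is the more negative or less positive one; the level B3LYP-D3(BJ)/def2-SVP and electronic energy are common to the four reaction energies; for both members the reaction energy is taken between the reactant and the product, each at its lowest located minimum, right-hand side less left-hand side. Taken in the gas phase, the reaction energy is -36.5 kcal/mol in the 3-furyl member's case and -39.8 kcal/mol in the acetoxymethyl member's; the acetoxymethyl member's reaction energy is the lower of the two, by 3.3 kcal/mol. The reaction energies in a conductor-like polarizable continuum model of toluene are -34.1 kcal/mol (the 3-furyl member) and -37.0 kcal/mol (the acetoxymethyl member); the difference comes to 2.9 kcal/mol, and the lower value belongs to the acetoxymethyl member. The difference, the acetoxymethyl member's reaction energy less the 3-furyl member's, is itself a reaction energy: that of a formal exchange, the acetoxymethyl member's reaction run forwards and the 3-furyl member's run backwards. Between the gas phase and the conductor-like model of toluene the shifts in reaction energy are +2.4 kcal/mol for the 3-furyl member, +2.8 kcal/mol for the acetoxymethyl member; that takes the difference from -3.3 kcal/mol to -2.9 kcal/mol: a change of 0.4 kcal/mol. In this class, where 115 pairs of 80 reactions are counted, signs aside, the median is 3.0 kcal/mol for a reaction energy's shift and 0.4 kcal/mol for a difference's change, and 0.6 kcal/mol bounds the change in eight pairs out of ten; of 79 pairs with a lower member in the gas phase, that member is still the lower in the conductor-like model of toluene in 72, the other one in none, and the call is too close in 7; this pair was itself counted. On a further pair from this class, no correction is applied: the difference in the gas phase is taken over in the conductor-like model of toluene, and eight times out of ten that misses by 0.6 kcal/mol or less; of the 79 ranked pairs the ranking survives in 72; the 0.4 kcal/mol of a difference compares with 3.0 kcal/mol for a reaction energy on its own: at least double; agreement between the two settings is counted; the accuracy of the continuum model is a separate matter. For this pair the rule is off by 0.4 kcal/mol, a miss within the 0.6 kcal/mol that covers eight pairs in ten; the acetoxymethyl member stays the lower member, in the gas phase and in the conductor-like model of toluene.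

How often such an estimate holds was counted on some computed cases of the class; for further cases it may hold less often.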